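I start with the structures. The diene is `Cl[C:6]([CH:8]=[CH2:7])=[CH2:4]`. The chlorine sits on C6, an inner carbon, and the two ends, C7 and C4, are plain methylene groups. The partner is `O=C1C[C:5](=[CH2:9])C(=O)O1`, a five-membered anhydride ring with a methylene group, C9, outside the ring on C5. C5 is also bonded to one carbonyl carbon and to the ring's own methylene carbon.

The product is `O=C1C[C@:5]2(C(=O)O1)[CH2:7][CH:8]=[C:6](Cl)[CH2:4][CH2:9]2`. I read the changes off it. C7-C5 forms. C4-C9 forms. C8-C6 rises to a double bond. C7-C8 drops to a single bond, and C6-C4 drops to a single bond, and C5-C9 drops to a single bond. C5 ends up shared by two rings, so the product is a spiro compound. At the saddle point the reacting atoms form a ring of six atoms, and the approach is exo.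

Now I need an energy, and a convention for it: unless something else is named, an energy here is an electronic energy at B3LYP-D3(BJ)/def2-SVP in the gas phase, and a barrier is counted from the separated molecules. The saddle point and the minima on both sides were optimised at that level, and every other level is a single point on those structures.

How much does the barrier of this step depend on the level that is named with it? What does each change of level do?

I keep the hybrid of the optimisation and take the other basis set, with the dispersion term left out: in electronic energy in the gas phase, the change from B3LYP-D3(BJ)/def2-SVP to B3LYP/6-31G(d)//B3LYP-D3(BJ)/def2-SVP raises the barrier, counted from the separated molecules, by 9.0 kcal/mol. With the dispersion term kept, in electronic energy in the gas phase, the change from B3LYP-D3(BJ)/def2-SVP to B3LYP-D3(BJ)/6-31G(d)//B3LYP-D3(BJ)/def2-SVP moves the barrier, counted from the separated molecules, by 0.8 kcal/mol, which counts as about the same.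

Next, the three levels with the triple-zeta basis set. In electronic energy in the gas phase, the change from B3LYP-D3(BJ)/def2-SVP to M06-2X/def2-TZVP//B3LYP-D3(BJ)/def2-SVP raises the barrier, counted from the separated molecules, by 6.2 kcal/mol. Then, in electronic energy in the gas phase, the change from B3LYP-D3(BJ)/def2-SVP to PBE0-D3(BJ)/def2-TZVP//B3LYP-D3(BJ)/def2-SVP moves the barrier, counted from the separated molecules, by 0.3 kcal/mol, which counts as about the same. For the remaining level, in electronic energy in the gas phase, the change from B3LYP-D3(BJ)/def2-SVP to ωB97M-V/def2-TZVP//B3LYP-D3(BJ)/def2-SVP raises the barrier, counted from the separated molecules, by 7.1 kcal/mol.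

Now the barriers themselves: with the saddle point and the minima on both sides kept as optimised at B3LYP-D3(BJ)/def2-SVP, the barrier in electronic energy above the separated molecules in the gas phase comes to 9.2 kcal/mol at B3LYP-D3(BJ)/def2-SVP, 18.2 kcal/mol at B3LYP/6-31G(d), 8.3 kcal/mol at B3LYP-D3(BJ)/6-31G(d), 15.4 kcal/mol at M06-2X/def2-TZVP, 9.5 kcal/mol at PBE0-D3(BJ)/def2-TZVP and 16.3 kcal/mol at ωB97M-V/def2-TZVP.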